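Which bonds are made and broken in `CO[C@H:6]1[C:7](=O)[CH:8]=[C:3]1c1ccc(C(C)=O)cc1>>CO/[CH:6]=[C:3](/c1ccc(C(C)=O)cc1)[CH:8]=[C:7]=O`, and what barrier does this step have in the calculation? C7-C6 has to break, the ring bond between the carbonyl carbon and the carbon that bears the methoxy group. No bond forms between atoms that were apart. C7-C8 rises to a double bond, C3-C6 rises to a double bond, and C8-C3 drops to a single bond. The step drawn here, read from left to right, is an electrocyclic ring opening of a cyclobutenone to a vinylketene. The reactant holds a four-membered ring of C3, C6, C7 and C8. C7 is the ring carbonyl carbon, bonded to C6 and C8. C8 carries one hydrogen and is joined to C3 by the ring double bond. C3 bears the aryl substituent, a phenyl ring with an acetyl group para to the point of attachment, and is also bonded to C6. C6 carries the methoxy group and one hydrogen, and it is the one stereocentre of the reactant. The acetyl group lies outside the bonds that change, and so does the bond from C6 to the methoxy oxygen. The product is an open chain with a ketene end: C7 now bears two double bonds, one to oxygen and one to C8, and C8 keeps its hydrogen. The new double bond between C3 and C6 makes C6 a vinylic carbon, drawn with its methoxy group on the same side as C8 and opposite the aryl substituent on C3. Both barriers are electronic energies in the gas phase, counted from the reactant at its lowest located minimum, on geometries from B3LYP-D3(BJ)/def2-SVP. 33.0 kcal/mol at B3LYP-D3(BJ)/def2-SVP, 37.3 kcal/mol at ωB97M-V/def2-TZVP: this step's barrier moves by +4.3 kcal/mol between the two. That move has a median of +3.4 kcal/mol in its class (578 steps computed alike) and runs from +2.4 kcal/mol to +4.4 kcal/mol in eight of ten: this step lies inside that span. What to allow for on a next step of this class computed alike: 1.0 kcal/mol around the barrier at B3LYP-D3(BJ)/def2-SVP with the class's median added, as in eight of ten or more of these steps. For this step the sum is 36.4 kcal/mol and the barrier at ωB97M-V/def2-TZVP 37.3 kcal/mol: 0.9 kcal/mol apart, within the allowance.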